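`[CH:1]#[N+:9][NH-:6].C[C:7](c1cccs1)=[O:3]`

I start with the ring of five atoms in which the bonds change: C1, N9, N6, C7 and O3. Here is the step as drawn: `[CH:1]#[N+:9][NH-:6].C[C:7](c1cccs1)=[O:3]>>C[C@@:7]1(c2cccs2)[NH:6][N:9]=[CH:1][O:3]1`. On the left, C1 and N9 share a triple bond, N9 carries the positive charge and N6 the negative one. C7 holds a methyl group, a thiophene ring and the oxygen O3. Two bonds form, C1-O3 and N6-C7, and they close the ring. O3-C7 drops to a single bond, and C1-N9 drops to a double bond. As drawn, from left to right, this step is a 1,3-dipolar cycloaddition of a nitrile imine to a carbonyl group.

Now the questions. How high is this saddle point? Is there one number for it, or several? What happens to the number when I change the kind of energy? What happens when I keep the structures and change the method? I pin down the convention before I answer. Here the level is ωB97M-V/def2-TZVP//B3LYP-D3(BJ)/def2-SVP in the gas phase, energies are told in electronic energy and a barrier is measured from the separated molecules, save where something else is named. On that footing the calculation gives a barrier of 9.7 kcal/mol at ωB97M-V/def2-TZVP//B3LYP-D3(BJ)/def2-SVP in the gas phase, in electronic energy, above the separated molecules.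

I go through the kinds of energy in turn. Zero-point energy comes in, and I write down a barrier of 11.0 kcal/mol at ωB97M-V/def2-TZVP//B3LYP-D3(BJ)/def2-SVP in the gas phase, in electronic energy with zero-point energy, above the separated molecules. For comparison, at B3LYP-D3(BJ)/def2-SVP in the gas phase, electronic energy with zero-point energy in place of electronic energy raises the barrier, counted from the separated molecules, by 1.3 kcal/mol. Enthalpy is next, with a barrier of 10.3 kcal/mol at ωB97M-V/def2-TZVP//B3LYP-D3(BJ)/def2-SVP in the gas phase, in enthalpy, above the separated molecules. Again for comparison, at B3LYP-D3(BJ)/def2-SVP in the gas phase, enthalpy in place of electronic energy moves the barrier, counted from the separated molecules, by 0.6 kcal/mol: the two values count as about the same.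

Free energy is the step that needs a definition. The free energy of activation is the difference in Gibbs free energy between the saddle point and the starting molecules, the quantity that enters the rate constant. I take the harmonic treatment and arrive at a barrier of 22.7 kcal/mol at ωB97M-V/def2-TZVP//B3LYP-D3(BJ)/def2-SVP in the gas phase, in free energy (harmonic, 1 atm), above the separated molecules. Beside it I put the shift: at B3LYP-D3(BJ)/def2-SVP in the gas phase, free energy (harmonic, 1 atm) in place of electronic energy raises the barrier, counted from the separated molecules, by 13.0 kcal/mol. I switch the treatment of the low modes and reach a barrier of 23.3 kcal/mol at ωB97M-V/def2-TZVP//B3LYP-D3(BJ)/def2-SVP in the gas phase, in free energy (low modes after Grimme, 1 atm), above the separated molecules. Its shift comes with it: at B3LYP-D3(BJ)/def2-SVP in the gas phase, free energy (low modes after Grimme, 1 atm) in place of electronic energy raises the barrier, counted from the separated molecules, by 13.6 kcal/mol.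

The standard state is the last switch. With harmonic modes I note a barrier of 20.8 kcal/mol at ωB97M-V/def2-TZVP//B3LYP-D3(BJ)/def2-SVP in the gas phase, in free energy (harmonic, 1 M), above the separated molecules. The shift goes beside it: at B3LYP-D3(BJ)/def2-SVP in the gas phase, free energy (harmonic, 1 M) in place of electronic energy raises the barrier, counted from the separated molecules, by 11.1 kcal/mol. With the Grimme treatment I note a barrier of 21.4 kcal/mol at ωB97M-V/def2-TZVP//B3LYP-D3(BJ)/def2-SVP in the gas phase, in free energy (low modes after Grimme, 1 M), above the separated molecules. Here too I want the shift: at B3LYP-D3(BJ)/def2-SVP in the gas phase, free energy (low modes after Grimme, 1 M) in place of electronic energy raises the barrier, counted from the separated molecules, by 11.7 kcal/mol.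

That settles the kinds of energy, and I turn to the methods. With the saddle point and the minima on both sides kept as optimised at B3LYP-D3(BJ)/def2-SVP, the barrier in electronic energy above the separated molecules in the gas phase comes to 7.2 kcal/mol at B3LYP-D3(BJ)/def2-SVP, 13.4 kcal/mol at B3LYP/6-31G(d), 11.8 kcal/mol at M06-2X/def2-TZVP, 11.0 kcal/mol at ωB97X-D/6-311+G(d,p) and 9.7 kcal/mol at ωB97M-V/def2-TZVP. I take them one at a time. For the first, going from B3LYP-D3(BJ)/def2-SVP to B3LYP/6-31G(d)//B3LYP-D3(BJ)/def2-SVP, in electronic energy in the gas phase, raises the barrier, counted from the separated molecules, by 6.2 kcal/mol. For the second, going from B3LYP-D3(BJ)/def2-SVP to M06-2X/def2-TZVP//B3LYP-D3(BJ)/def2-SVP, in electronic energy in the gas phase, raises the barrier, counted from the separated molecules, by 4.6 kcal/mol. For the third, going from B3LYP-D3(BJ)/def2-SVP to ωB97X-D/6-311+G(d,p)//B3LYP-D3(BJ)/def2-SVP, in electronic energy in the gas phase, raises the barrier, counted from the separated molecules, by 3.8 kcal/mol.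

Now I follow the path to its end. The ring closes with a reaction energy of -46.1 kcal/mol at ωB97M-V/def2-TZVP//B3LYP-D3(BJ)/def2-SVP in the gas phase, in electronic energy, between the minima at the two ends of the path. The step also shows a reaction energy of -37.0 kcal/mol at B3LYP-D3(BJ)/def2-SVP in the gas phase, in electronic energy, between the minima at the two ends of the path.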